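The trifluoromethyl member: `C/[N+:7]([CH2-:9])=[CH:2]\C#N.FC(F)(F)[CH:4]=[CH2:8]>>C[N:7]1[CH2:9][C@@H:4](C(F)(F)F)[CH2:8][C@@H:2]1C#N`

The methyl member: `C/[N+:7]([CH2-:9])=[CH:2]\C#N.C[CH:4]=[CH2:8]>>C[N:7]1[CH2:9][C@@H:4](C)[CH2:8][C@@H:2]1C#N`

The pair shown is made of two reactions of a single class: from left to right as drawn, a 1,3-dipolar cycloaddition of an azomethine ylide to an alkene each time.

Same in both: the azomethine ylide on the left-hand side. Its methylene end C9 carries the formal negative charge, N7 carries a methyl group and the formal positive charge, and a double bond joins N7 to C2, which bears the cyano group. Beside it on the left stands an alkene, a terminal methylene C8 double-bonded to C4. The right-hand side of each reaction is one neutral molecule, a saturated five-membered ring made of N7, C9, C4, C8 and C2. Two bonds form: C2-C8 and C9-C4. C8-C4 drops to a single bond. The double bond of the ylide is gone as well: its nitrogen and the cyano-bearing carbon are singly bonded in the ring. Both formal charges are gone too. Now the one change between the members: C4 carries a trifluoromethyl group in the trifluoromethyl member and a methyl group in the methyl member. On the left that group sits directly on an alkene carbon; on the right, on a ring carbon. Either way it stands on an atom whose bonds change, an end of C9-C4 and of C8-C4. Seen from C2-C8, it stands next to C8.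

Right-hand side less left-hand side, taken between the separate, relaxed molecules of the two sides: that is either member's reaction energy; a difference of 1.0 kcal/mol or less is too close to call; above that, the lower reaction energy is the more negative or less positive one; the structures of reactants and products were optimised once, at B3LYP-D3(BJ)/def2-SVP, and both levels use them; gas phase and electronic energy are common to the four reaction energies. At B3LYP/def2-SVP the trifluoromethyl member shows a reaction energy of -54.5 kcal/mol, the methyl member one of -50.6 kcal/mol, so that the trifluoromethyl member lies 3.9 kcal/mol lower. The trifluoromethyl member has a reaction energy of -61.5 kcal/mol at B3LYP-D3(BJ)/def2-SVP, the methyl member one of -56.7 kcal/mol; the two differ by 4.8 kcal/mol, with the trifluoromethyl member the lower. The difference, the methyl member's reaction energy less the trifluoromethyl member's, is itself a reaction energy: that of a formal exchange, the methyl member's reaction run forwards and the trifluoromethyl member's run backwards. The trifluoromethyl member's reaction energy shifts by -7.0 kcal/mol between B3LYP/def2-SVP and B3LYP-D3(BJ)/def2-SVP; the methyl member's shifts by -6.1 kcal/mol; that takes the difference from +3.9 kcal/mol to +4.8 kcal/mol: a change of 0.9 kcal/mol. From 354 reactions of this class 381 pairs were formed and counted: by size, reaction energies shift by 7.8 kcal/mol in the median and differences change by 0.7 kcal/mol; eight in ten differences change by no more than 1.3 kcal/mol; ranking is possible at B3LYP/def2-SVP for 302 pairs: at B3LYP-D3(BJ)/def2-SVP the ranking comes out the same in 269, opposite in 2, too close to call in 31; that count includes this pair. Looking ahead to the next pair of this class, take the difference at B3LYP-D3(BJ)/def2-SVP to be its value at B3LYP/def2-SVP: within 1.3 kcal/mol of that value eight times out of ten; of the 302 ranked pairs the ranking survives in 269; single reaction energies are shifted at least twice as much, 7.8 kcal/mol against 0.7 kcal/mol in the median; the 1.3 kcal/mol reflects how the differences scatter, not how accurate either level is. In this pair the difference changes by 0.9 kcal/mol, within the rule's 1.3 kcal/mol; at B3LYP/def2-SVP as at B3LYP-D3(BJ)/def2-SVP, the lower reaction energy belongs to the trifluoromethyl member.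

How often such an estimate holds was counted on some computed cases of the class; for further cases it may hold less often.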